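`CC[C@H:1]1[S:4][CH:3]=[C:8]1C>>CC/[CH:1]=[C:8](\C)[CH:3]=[S:4]`

`CC(C)O[C@@H:1]1[C:8](C)=[CH:3][S:4]1>>CC(C)O/[CH:1]=[C:8](\C)[CH:3]=[S:4]`

The two reactions drawn here belong to one class: read from left to right, each is a four-electron ring opening of a 2H-thiete.

The two structures differ in a single group: the ethyl member carries an ethyl group on C1, and the isopropoxy member carries an isopropoxy group there, bound through its oxygen. Each reactant is a four-membered ring of three carbons and one sulfur, with one double bond in the ring. Within that ring, C1 bears the varied group and one hydrogen and is joined to S4 and C8; C8 bears a methyl group and is double-bonded to C3, which bears one hydrogen and is joined to S4. In both members S4-C1 breaks, and no new bond forms between separate atoms. C3-C8 then drops to a single bond, and S4-C3 and C8-C1 each rise to a double bond. The varied group stands directly on C1, an atom that loses a bond. Each product is an open-chain unsaturated thioaldehyde.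

Both members' barriers are counted from the reactant at its lowest located minimum; the energies in both media rest on the geometries optimised in the gas phase; no lower barrier is named where the two lie within 1.0 kcal/mol; every barrier below is an electronic energy at B3LYP-D3(BJ)/def2-SVP.

In the gas phase the barrier is 23.1 kcal/mol for the ethyl member and 8.8 kcal/mol for the isopropoxy member; between the two lies a gap of 14.3 kcal/mol, the isopropoxy member being the lower.

The barriers in a conductor-like polarizable continuum model of toluene are 22.3 kcal/mol for the ethyl member and 7.6 kcal/mol for the isopropoxy member: the isopropoxy member has the lower barrier, by 14.7 kcal/mol.

Set against the gas phase, the conductor-like model of toluene moves the ethyl member's barrier by -0.8 kcal/mol and the isopropoxy member's by -1.2 kcal/mol; taken as the isopropoxy member's barrier less the ethyl member's, the gap is -14.3 kcal/mol in the gas phase and -14.7 kcal/mol in the conductor-like model of toluene, a move of 0.4 kcal/mol.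

Taking the counted pairs of the class together, 114 pairs of 91 reactions, the median size of a barrier's move is 0.6 kcal/mol, that of a gap's move 0.2 kcal/mol; 0.5 kcal/mol or less is the move of eight gaps in ten; the order that is called in the gas phase, in 72 pairs, stands in the conductor-like model of toluene in 69, is turned round in none and is too close to call in 3; the count takes in this pair too.

If a further pair of this class is in question, the estimate of the gap in the conductor-like model of toluene is the gap in the gas phase, to within 0.5 kcal/mol in eight cases of ten; a single barrier is another matter: its median move, 0.6 kcal/mol, is at least twice the gap's, 0.2 kcal/mol; the 0.5 kcal/mol comes from the spread of the gaps' moves and says nothing of the error of the continuum model.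

Worked on this pair: a move of 0.4 kcal/mol, within the allowance of 0.5 kcal/mol; the isopropoxy member has the lower barrier in the gas phase and in the conductor-like model of toluene alike: the order holds.

How often such an estimate holds was counted on some computed cases of the class; for further cases it may hold less often.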